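`Cl[C:9]([CH:1]=[C:4]=[O:2])=[O:10].C1COC([CH:3]=[O:5])O1>>Cl[C:9]1=[CH:1][C:4](=[O:2])[O:5][C@@H:3](C2OCCO2)[O:10]1`

`FC(F)(F)[C:9]([CH:1]=[C:4]=[O:2])=[O:10].C1COC([CH:3]=[O:5])O1>>FC(F)(F)[C:9]1=[CH:1][C:4](=[O:2])[O:5][C@H:3](C2OCCO2)[O:10]1`

The pair shown is made of two reactions of a single class: from left to right as drawn, a [4+2] cycloaddition of an alpha-oxoketene with a carbonyl compound to a 1,3-dioxin-4-one each time.

Both the chloro member and the trifluoromethyl member have the same aldehyde on the left-hand side, with C3 as its carbonyl carbon, O5 as its carbonyl oxygen and a dioxolane ring on C3. Beside it stands an alpha-oxoketene, in which C9 is a carbonyl carbon bearing O10 and is joined to the ketene chain of C1, C4 and O2. The right-hand side of each reaction holds one molecule with a six-membered ring. That ring runs through C9, C1, C4, O5, C3 and O10, and O2 stands outside it as the carbonyl oxygen on C4. The right-hand side has two bonds that the left-hand side lacks: O10-C3 and C4-O5. Every pair of atoms bonded on the left-hand side is still bonded on the right-hand side. O10-C9, C3-O5 and C1-C4 each drop to a single bond, and C9-C1 rises to a double bond. One group is changed from one member to the other: the chloro member has a chlorine atom on C9, and the trifluoromethyl member has a trifluoromethyl group there, bonded through its carbon. On both sides the group stands directly on C9, an atom whose bonds change, and C9 is the neighbour of O10, one end of the new bond O10-C3.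

The four numbers rest on the structures optimised at B3LYP-D3(BJ)/def2-SVP; lower means further towards the negative; at 1.0 kcal/mol or less apart, two reaction energies are too close to call; either member's reaction energy is a difference between the separate, relaxed molecules of the two sides: right-hand side less left-hand side; neither the kind of energy nor the medium changes: each number is an electronic reaction energy in the gas phase.

At M06-2X/def2-TZVP the reaction energy of the chloro member is -27.7 kcal/mol and that of the trifluoromethyl member -37.2 kcal/mol: a difference of 9.5 kcal/mol, and the trifluoromethyl member lies lower.

For the reaction energy at ωB97M-V/def2-TZVP the calculation returns -25.4 kcal/mol for the chloro member and -35.0 kcal/mol for the trifluoromethyl member; the two differ by 9.6 kcal/mol, with the trifluoromethyl member the lower.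

Run the trifluoromethyl member's reaction forwards and the chloro member's backwards, on paper: the energy of that exchange is the trifluoromethyl member's reaction energy less the chloro member's.

The shifts from M06-2X/def2-TZVP to ωB97M-V/def2-TZVP are +2.3 kcal/mol (the chloro member) and +2.2 kcal/mol (the trifluoromethyl member); the difference between the two changes by 0.1 kcal/mol, from -9.5 kcal/mol to -9.6 kcal/mol.

For this class the count runs over 824 pairs, which draw on 468 reactions: by size, reaction energies shift by 1.9 kcal/mol in the median and differences change by 0.3 kcal/mol; eight in ten differences change by no more than 0.5 kcal/mol; a lower member can be named at M06-2X/def2-TZVP in 567 pairs: at ωB97M-V/def2-TZVP the same member is lower in 527, the other in none, and the call is too close in 40; that count includes this pair.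

Given a further pair from this class, no correction is applied: the difference at M06-2X/def2-TZVP is taken over at ωB97M-V/def2-TZVP, and eight times out of ten that misses by 0.5 kcal/mol or less; of the 567 ranked pairs the ranking survives in 527; the 0.3 kcal/mol of a difference compares with 1.9 kcal/mol for a reaction energy on its own: at least double; the 0.5 kcal/mol reflects how the differences scatter, not how accurate either level is.

For this pair the rule is off by 0.1 kcal/mol, a miss within the 0.5 kcal/mol that covers eight pairs in ten; the trifluoromethyl member stays the lower member, at M06-2X/def2-TZVP and at ωB97M-V/def2-TZVP.

How often such an estimate holds was counted on some computed cases of the class; for further cases it may hold less often.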